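`C[C:8](C)=[CH:5]C(F)F.C1CC1[C:2](=[O:4])[O:3][OH:7]>>C[C:8]1(C)[C@@H:5](C(F)F)[O:7]1.C1CC1[C:2]([OH:4])=[O:3]`

`C[C:8](C)=[CH:5]C(F)(F)F.C1CC1[C:2](=[O:4])[O:3][OH:7]>>C[C:8]1(C)[C@@H:5](C(F)(F)F)[O:7]1.C1CC1[C:2]([OH:4])=[O:3]`

The two reactions shown share their class: either one, taken from left to right as drawn, is an epoxidation of an alkene by a peracid (the Prilezhaev reaction).

The difluoromethyl member has a hydrogen atom on the group at C5 where the trifluoromethyl member has a fluorine atom, and this is the single change between the two structures. On the left-hand side of each reaction stand two molecules. One is an alkene, whose double bond C8-C5 joins a carbon bearing two methyl groups to a carbon bearing the fluorinated group and a hydrogen atom. The other is a peracid with a cyclopropyl group on C2, where C2 is double-bonded to O4 and single-bonded to O3, and the chain continues through O7 to H7. On the right-hand side stand an epoxide and a carboxylic acid. The epoxide is a three-membered ring of two carbons and one oxygen. The right-hand side has three bonds that the left-hand side lacks: C8-O7, C5-O7 and H7-O4. Two bonds are gone: O7-H7 and O7-O3. C8-C5 drops to a single bond, C2-O4 drops to a single bond, and O3-C2 rises to a double bond. In both members, the changed group sits on C5, an atom whose bonds change. On the left-hand side, C5 is an alkene carbon next to C8. On the right-hand side, C5 is a ring atom bonded to C8 and O7.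

The reaction energies compared are electronic ones, for the gas phase; for both members the reaction energy is taken between the separate, relaxed molecules of the two sides, right-hand side less left-hand side; the structures of reactants and products were optimised once, at B3LYP-D3(BJ)/def2-SVP, and both levels use them; lower means further towards the negative; at 1.0 kcal/mol or less apart, two reaction energies are too close to call.

The difluoromethyl member has a reaction energy of -50.0 kcal/mol at B3LYP/def2-SVP, the trifluoromethyl member one of -48.6 kcal/mol, so that the difluoromethyl member lies 1.4 kcal/mol lower.

The difluoromethyl member's reaction energy at B3LYP-D3(BJ)/def2-SVP amounts to -50.3 kcal/mol, the trifluoromethyl member's to -48.7 kcal/mol: a difference of 1.6 kcal/mol, and the difluoromethyl member lies lower.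

Run the trifluoromethyl member's reaction forwards and the difluoromethyl member's backwards, on paper: the energy of that exchange is the trifluoromethyl member's reaction energy less the difluoromethyl member's.

On going from B3LYP/def2-SVP to B3LYP-D3(BJ)/def2-SVP the reaction energy of the difluoromethyl member shifts by -0.3 kcal/mol, the one of the trifluoromethyl member by -0.1 kcal/mol; that takes the difference from +1.4 kcal/mol to +1.6 kcal/mol: a change of 0.2 kcal/mol.

From 412 reactions of this class 570 pairs were formed and counted: the median shift of a reaction energy is 0.1 kcal/mol in size, the median change of a difference 0.1 kcal/mol; eight in ten differences change by 0.2 kcal/mol or less; of 315 pairs with a lower member at B3LYP/def2-SVP, that member is still the lower at B3LYP-D3(BJ)/def2-SVP in 309, the other one in none, and the call is too close in 6; that count includes this pair.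

For one more pair from the class, the difference at B3LYP/def2-SVP is kept as the estimate at B3LYP-D3(BJ)/def2-SVP, with 0.2 kcal/mol either way covering eight cases out of ten; of the 315 ranked pairs the ranking survives in 309; single reaction energies are shifted no more than differences in this class: 0.1 kcal/mol against 0.1 kcal/mol in the median; the counts compare one setting with the other and give no verdict on either level.

In this pair the difference changes by 0.2 kcal/mol, within the rule's 0.2 kcal/mol; the ranking is the same both times: the difluoromethyl member lies lower at B3LYP/def2-SVP and at B3LYP-D3(BJ)/def2-SVP.

How often such an estimate holds was counted on some computed cases of the class; for further cases it may hold less often.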